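The question is which bonds change in the step `N[C:7](N)=[NH:5].C=[CH:1]C>>C=[C:1](C)[C:7](N)(N)[NH2:5]`, what barrier it has in each of two kinds of calculation, where it stands among the steps of its class, and what is to be allowed for on a next step of that class. The steps of one class all share one pattern of changing bonds between the same elements; in this step a carbon-carbon bond forms, a hydrogen-nitrogen bond forms, a carbon-hydrogen bond breaks and a carbon-nitrogen double bond becomes a single bond; the members are steps that start from two molecules, taken from a public data set and computed anew. The sorting looks at the changing bonds and at which of them share an atom, at nothing beyond in the molecules; the members hold up to 10 non-hydrogen atoms. The bonds to be made are C1-C7 and H1-N5, the bond to be broken is C1-H1, and C7-N5 drops to a single bond. One molecule is guanidine, built round the central carbon C7. C7 carries two amino groups and a double bond to N5, and N5 carries one hydrogen. The other molecule is propene, a chain of three carbons. C1, the middle carbon, carries a methyl group, the alkene hydrogen H1 and a double bond to a terminal methylene. At the saddle point the reacting atoms C1, H1, N5 and C7 form a ring of four atoms. In the product the new C1-C7 bond joins the two molecules into one: C1 bears C7 where it bore H1, C7 bears C1 and three nitrogen atoms by single bonds, and N5, with the new H1-N5 bond, has become a third amino group. On geometries from B3LYP-D3(BJ)/def2-SVP throughout: electronic energies in the gas phase, with barriers from the separated molecules. 60.6 kcal/mol at B3LYP-D3(BJ)/def2-SVP, 64.6 kcal/mol at ωB97M-V/def2-TZVP: this step's barrier moves by +4.0 kcal/mol between the two. Over 76 steps of the class, computed alike, that change has a median of +3.7 kcal/mol; its middle eight tenths run from +1.5 kcal/mol to +6.8 kcal/mol: this step lies inside that span. The barrier at B3LYP-D3(BJ)/def2-SVP with the class's median added came within 3.1 kcal/mol of the barrier at ωB97M-V/def2-TZVP in eight of ten or more of these steps: allow for as much on a next step of the class. 4.0 kcal/mol is this step's miss with nothing added, 0.3 kcal/mol its miss with the median added (60.6 kcal/mol gives 64.3 kcal/mol, against 64.6 kcal/mol at ωB97M-V/def2-TZVP); the second is within the allowance. This step belongs to the 76 steps counted.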